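`C[C:8](/[CH:6]=[N:1]/c1cccc(Cl)c1)=[N+:5]=[N-:2]`

Both reactants carry the same chain: an imine nitrogen N1 joined to C6, which bears a hydrogen, then the diazo carbon C8 with its methyl group, then the central diazo nitrogen N5 and the terminal nitrogen N2. In `C[C:8](/[CH:6]=[N:1]/c1cccc(Cl)c1)=[N+:5]=[N-:2]` a 3-chlorophenyl group stands on N1, and in `C[C:8](/[CH:6]=[N:1]/C(C)(C)C)=[N+:5]=[N-:2]` a tert-butyl group stands there. The product of the first, `C[c:8]1[cH:6][n:1](-c2cccc(Cl)c2)[n:2][n:5]1`, is a five-membered ring of three nitrogens and two carbons, and the second gives the same ring with its own group. The new bond N1-N2 joins the imine nitrogen to the terminal diazo nitrogen. The varied group therefore sits directly on an atom that gains a bond, and nothing else differs between the two members.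

From the structures alone, the lone pair of N1 would swing onto N2 as the ring closes. The forecaster reasoned that the readiness of N1 to commit this lone pair should set the barrier. A tert-butyl group was expected to push electron density toward N1 and leave the lone pair localized. The aryl ring of the other member was expected to draw that lone pair into conjugation. The meta chlorine should withdraw further through the ring. The forecaster argued that this conjugation would stabilize the reactant and that part of it would be paid at the transition state. Any penalty from the size of the tert-butyl group was expected to stay too small to outweigh its advantage on N1. The forecaster concluded that the tert-butyl member would have the lower barrier and guessed a gap between the two.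

Energies are given in electronic energy at ωB97M-V/def2-TZVP//B3LYP-D3(BJ)/def2-SVP in the gas phase, unless something else is named, and a barrier is counted from the minimum at the reactant end of the path. The blind forecast that the tert-butyl member would have the lower barrier holds: the barrier in electronic energy above the minimum at the reactant end of the path at ωB97M-V/def2-TZVP//B3LYP-D3(BJ)/def2-SVP in the gas phase for the 3-chlorophenyl member, 9.1 kcal/mol, is higher than that for the tert-butyl member, 8.0 kcal/mol. On the size of the difference, the blind forecast of 2.0 kcal/mol for the gap by which the tert-butyl member would lie below the other, both barriers taken in electronic energy above the minimum at the reactant end of the path at ωB97M-V/def2-TZVP//B3LYP-D3(BJ)/def2-SVP in the gas phase, came out 0.9 kcal/mol too large, which counts as a hit. Set side by side, the barrier in electronic energy above the minimum at the reactant end of the path at ωB97M-V/def2-TZVP//B3LYP-D3(BJ)/def2-SVP in the gas phase of the tert-butyl member lies 1.1 kcal/mol below that of the 3-chlorophenyl member.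

What do the two transition states look like at the ends of the new bond? By bond order is meant the Wiberg bond order in the IAO basis, by charge the IAO charge, at B3LYP-D3(BJ)/def2-SVP. The group stands on N1, and the atom to ask about next is that same nitrogen. Here the charge on N1 at the transition state of the 3-chlorophenyl member, -0.27 e, and that at the transition state of the tert-butyl member, -0.28 e, are about the same. The opposite end of the forming N1-N2 bond is the terminal nitrogen, where the charge on N2 at the transition state of the 3-chlorophenyl member, -0.04 e, is more positive than that at the transition state of the tert-butyl member, -0.07 e. As for the position of the saddle point on the path, the transition state is early in both members.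

Where does each path end? The step closes at the ring, and the reaction energy in electronic energy between the minima at the two ends of the path at ωB97M-V/def2-TZVP//B3LYP-D3(BJ)/def2-SVP in the gas phase for the tert-butyl member, -31.1 kcal/mol, is lower than that for the 3-chlorophenyl member, -25.0 kcal/mol.

The geometry calculation itself yields a barrier for the 3-chlorophenyl member of 6.8 kcal/mol in electronic energy above the minimum at the reactant end of the path at B3LYP-D3(BJ)/def2-SVP in the gas phase. Beside it stands a barrier for the tert-butyl member of 6.0 kcal/mol in electronic energy above the minimum at the reactant end of the path at B3LYP-D3(BJ)/def2-SVP in the gas phase.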